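`[N-:3]=[N+:6]=[O:2].CCOC(=O)[C:5]1=[CH:8]CCCC1>>CCOC(=O)[C@@:5]12CCCC[C@@H:8]1[N:3]=[N:6][O:2]2`

`[N-:3]=[N+:6]=[O:2].CC[C:5]1=[CH:8]CCCC1>>CC[C@:5]12CCCC[C@H:8]1[N:3]=[N:6][O:2]2`

The two reactions drawn here belong to one class: read from left to right, each is a 1,3-dipolar cycloaddition of nitrous oxide to an alkene.

The ethoxycarbonyl member and the ethyl member share one partner and one kind of ring. The partner is nitrous oxide, a chain of three atoms, N3, N6 and O2, with N6 in the middle carrying a positive formal charge and N3 at the end carrying a negative one. The ring is a six-membered carbon ring holding one double bond, C5-C8. In both reactions two bonds form: O2-C5 and N3-C8. C5-C8 drops to a single bond, and O2-N6 drops to a single bond. Every atom of both partners stays in the product.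

The one group that changes sits directly on C5, an atom that takes a new bond. In the ethoxycarbonyl member it is an ester group, attached through its carbonyl carbon; in the ethyl member it is a two-carbon chain. C8 carries a hydrogen in both. Each product has a new five-membered ring of C5, C8, N3, N6 and O2, fused to the six-membered carbon ring along C5-C8. N3 and N6 are joined by a double bond in that new ring, and the changed group stays on C5, next to O2.

Either member's barrier starts from the separated molecules; the numbers compared are electronic energies in the gas phase; the energies at both levels rest on the geometries optimised at B3LYP-D3(BJ)/def2-SVP; a gap is called only where it is larger than 1.0 kcal/mol.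

The ethoxycarbonyl member comes to a barrier of 31.6 kcal/mol at B3LYP/def2-SVP, the ethyl member to one of 29.7 kcal/mol: the ethyl member has the lower barrier, by 1.9 kcal/mol.

The barriers at B3LYP-D3(BJ)/def2-SVP are 25.3 kcal/mol for the ethoxycarbonyl member and 23.2 kcal/mol for the ethyl member: the two lie 2.1 kcal/mol apart, and the ethyl member has the lower barrier.

The change from B3LYP/def2-SVP to B3LYP-D3(BJ)/def2-SVP moves the ethoxycarbonyl member's barrier by -6.3 kcal/mol and the ethyl member's by -6.5 kcal/mol; the gap between the two, counted as the ethyl member's barrier less the ethoxycarbonyl member's, changes from -1.9 kcal/mol to -2.1 kcal/mol, by 0.2 kcal/mol.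

Over 214 counted pairs, made of 201 reactions of this class, a barrier's move has a median size of 5.6 kcal/mol, a gap's move one of 0.4 kcal/mol, and eight of ten gaps move by no more than 0.8 kcal/mol; 111 of the pairs have a gap that is called at B3LYP/def2-SVP: at B3LYP-D3(BJ)/def2-SVP the order is kept in 100 of these, turned round in none and too close to call in 11; this pair is among those counted.

Where a further pair of the class comes in, the gap at B3LYP/def2-SVP carries over to B3LYP-D3(BJ)/def2-SVP as it is, within 0.8 kcal/mol in eight cases of ten; against a gap's 0.4 kcal/mol, a barrier's own median move is 5.6 kcal/mol: twice as much or more; none of these numbers says how accurate either level is.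

Worked on this pair: a move of 0.2 kcal/mol, within the allowance of 0.8 kcal/mol; the ethyl member has the lower barrier at B3LYP/def2-SVP and at B3LYP-D3(BJ)/def2-SVP alike: the order holds.

How often such an estimate holds was counted on some computed cases of the class; for further cases it may hold less often.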